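In `[CH2:3]=[S+:7][O-:8].C/[CH:2]=[CH:4]\C=O>>C[C@H:2]1[O:8][S:7][CH2:3][C@H:4]1C=O`, the bonds to be made are C3-C4 and O8-C2.

As drawn, from left to right, this step is a 1,3-dipolar cycloaddition of a sulfine (a thiocarbonyl oxide) to an alkene.

Which bonds give something up? No pair of atoms comes apart in the drawing. C3-S7 drops to a single bond. C4-C2 drops to a single bond.

What is the three-atom partner? `[CH2:3]=[S+:7][O-:8]` is a sulfine: C3, a methylene carbon, is double-bonded to S7, and S7 carries O8. S7 bears the formal positive charge and O8 the formal negative charge.

What is the other partner? `C/[CH:2]=[CH:4]\C=O` is an unsaturated aldehyde with a cis double bond between C4 and C2. C2 carries a methyl group, and C4 carries the formyl group.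

What comes out? `C[C@H:2]1[O:8][S:7][CH2:3][C@H:4]1C=O` has a saturated ring of five atoms, running C2, O8, S7, C3, C4 and back to C2, and no atom bears a formal charge. C2 and C4 are its two stereocentres as drawn.

The geometries come from B3LYP-D3(BJ)/def2-SVP and stay the same at both levels; reaction energies are differences between the separate, relaxed molecules of the two sides; the comparison is of electronic energies in the gas phase.

From B3LYP/def2-SVP to B3LYP-D3(BJ)/def2-SVP this step's reaction energy goes from -35.7 kcal/mol to -42.5 kcal/mol, a shift of -6.8 kcal/mol.

For this class (512 counted steps), the same change of level shifts the reaction energy by -9.6 kcal/mol in the median, by -11.6 kcal/mol to -7.4 kcal/mol in eight of ten; this step, one of those counted, lies over that span.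

On a further step of the class, its reaction energy at B3LYP/def2-SVP less 9.6 kcal/mol stands for the one at B3LYP-D3(BJ)/def2-SVP, allowing 2.2 kcal/mol, that span's farthest reach from its median; that margin is on the change of level alone.

On this step: -35.7 kcal/mol less 9.6 kcal/mol gives -45.3 kcal/mol; the calculation at B3LYP-D3(BJ)/def2-SVP has -42.5 kcal/mol, a gap of 2.8 kcal/mol, outside the margin. The def2-SVP basis is too small for the bonds of oxidised sulfur. On the same geometries the more reliable ωB97M-V/def2-TZVP gives this step a reaction energy of -35.2 kcal/mol.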